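Look at the structures alone, with nothing else to hand. The forecaster thought first of an acetyl group moving from an enol oxygen to the neighbouring amide carbon. It pictured the enol carbon and its oxygen leaving as a small cumulated fragment.

Let me put the drawing before you, so that you can follow the labels. The reactant is `C=[C:4]([O:5][C:8](C)=O)[C:9](N)=O`. The two products are `C[C:8](=O)[C:9](N)=O` and `C=[C:4]=[O:5]`. What has to happen to the bonds? C8-C9 forms. C9-C4 breaks. C8-O5 breaks as well. Trace the atoms C8, O5, C4 and C9 round with a finger and you see that they close a ring of four atoms.

How did the reasoning go from there? The forecaster judged a transfer of an acyl group through four centres to be an unfavourable arrangement for the electrons. It thought that the lone pairs on the carbonyl oxygen at C8 could give some relief. The forecaster argued that the amide carbon should be a reluctant place for a new bond. It reasoned that the departing fragment would be costly to make, so the barrier should be high, and it named a figure on that basis.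

And the look of the transition state? The forecaster reasoned that the ring would force all three bond changes to go forward jointly. It concluded that the transition state should be central. For the new carbon-carbon bond it expected a long partial bond. For the carbon-oxygen bond of the ester it expected a stretch beyond the usual ester length, and it thought that this bond would still be partly there.

Now you can turn to the calculation, one item at a time. Begin with the geometry of the saddle point, which is identified by a single imaginary frequency of 715i cm-1. Where does the new bond stand? The optimised structure has a C8-C9 distance of 2.09 Å at the transition state, on the way to a C8-C9 distance of 1.55 Å at the product end of the path. On this length, the blind forecast of 2.05 Å for C8-C9 at the transition state was 0.04 Å too short, which counts as a hit.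

Next, the ester bond. It starts from a C8-O5 distance of 1.37 Å at the reactant end of the path, and the saddle point shows a C8-O5 distance of 2.03 Å at the transition state. The forecast of 1.90 Å for C8-O5 was 0.13 Å too short, which counts as a hit.

The third bond of the ring is C9-C4. Here the calculation finds a C9-C4 distance of 1.51 Å at the reactant end of the path and a C9-C4 distance of 1.94 Å at the transition state.

Lengths tell you where the atoms are. How far has each bond come in its own change? For that you need a convention: by bond order is meant the Wiberg bond order in the IAO basis, by charge the IAO charge, at B3LYP-D3(BJ)/def2-SVP. With it in place, C8-C9 stands at 32% of its change in bond order at the transition state. In the same measure, C9-C4 stands at 55% of its change in bond order, and C8-O5 stands at 76% of its change in bond order. You may also ask about the bond that stays in the small fragment, and the answer is C4-O5 with a bond order of 1.49. Over the ring as a whole, the three forming and breaking bonds have made 54% of their change in bond order on average. As to the place of the saddle point on the path, the blind forecast that the transition state would be central holds: the transition state is central.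

That leaves the question you have been waiting for: how high is the climb? A word on bookkeeping comes before any energy: energies are given in electronic energy at ωB97M-V/def2-TZVP//B3LYP-D3(BJ)/def2-SVP in the gas phase, unless something else is named, and a barrier is counted from the minimum at the reactant end of the path. You want to know whether the figure depends on the functional, and so three are set side by side: on the geometries optimised at B3LYP-D3(BJ)/def2-SVP, the saddle point's and those of the minima on both sides, the barrier in electronic energy above the minimum at the reactant end of the path in the gas phase comes to 83.0 kcal/mol at B3LYP-D3(BJ)/def2-SVP, 87.8 kcal/mol at M06-2X/def2-TZVP and 86.3 kcal/mol at ωB97M-V/def2-TZVP. Across the step the computed profile also shows a reaction energy of 16.9 kcal/mol in electronic energy between the minima at the two ends of the path at ωB97M-V/def2-TZVP//B3LYP-D3(BJ)/def2-SVP in the gas phase. The number to hold against the figure named at the outset is an 86.3 kcal/mol barrier in electronic energy above the minimum at the reactant end of the path at ωB97M-V/def2-TZVP//B3LYP-D3(BJ)/def2-SVP in the gas phase. For the height of the climb, then, the blind forecast of 50.0 kcal/mol for the barrier in electronic energy above the minimum at the reactant end of the path at ωB97M-V/def2-TZVP//B3LYP-D3(BJ)/def2-SVP in the gas phase was 36.3 kcal/mol too low.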